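`CC(=O)O[C:8]1=[CH:5][CH2:3][S:9][CH:6]=[CH:2]1`

A: An acetoxy group sits on C8, which is double-bonded to C5 and singly bonded to C2. C5 carries the methylene carbon C3, C3 is bonded to S9, and S9 is bonded to C6, which is double-bonded to C2. C2, C5 and C6 each carry one hydrogen. The ring has six atoms, with S9 as its only heteroatom.

B: And the whole step as drawn?

A: Drawn from left to right: `CC(=O)O[C:8]1=[CH:5][CH2:3][S:9][CH:6]=[CH:2]1>>CC(=O)O/[C:8]([CH:5]=[CH2:3])=[CH:2]/[CH:6]=[S:9]`. The step drawn here, read from left to right, is a six-electron ring opening of a 2H-thiopyran, in which the bond from sulfur to the saturated ring carbon breaks, to an open-chain thiocarbonyl compound with a cis middle double bond.

B: Which bonds does the drawing change?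

A: S9-C3 breaks. C5-C8 drops to a single bond, and so does C2-C6. S9-C6 rises to a double bond, as do C3-C5 and C8-C2. In the open form C3 is a terminal methylene, C6 carries S9, and the acetoxy group is still on C8.

B: What would one expect from the structures alone?

A: The forecaster reasoned that a single cyclic transition state and no intermediate would lie on the path, so the path should run in one stage. The forecaster argued that a carbon-sulfur double bond would be a poor trade for the sigma bond lost, so the open form should lie well above the ring. The forecaster concluded that S9-C3 should be much stretched at the saddle point and that the transition state should be late. The forecaster judged that the barrier would come from a balance between an easily stretched sulfur-carbon sigma bond and the cost of forming a thiocarbonyl.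

B: Then let us follow the path. On what terms?

A: Unless something else is named, an energy here is an electronic energy at B3LYP-D3(BJ)/def2-SVP in the gas phase and a barrier is counted from the minimum at the reactant end of the path. By bond order is meant the Wiberg bond order in the IAO basis, by charge the IAO charge.

B: Which bond should we watch on the way up?

A: Watch S9-C3: at 26% of the stretch of the path in which the bonds change, the electronic energy at B3LYP-D3(BJ)/def2-SVP in the gas phase is 14.8 kcal/mol above the minimum at the reactant end of the path, with S9-C3 at 2.20 Å (bond order 0.79).

B: Where does the transition state lie?

A: The transition state is reached at 68% of the stretch of the path in which the bonds change. Staying with S9-C3, at 68% of the stretch of the path in which the bonds change, the electronic energy at B3LYP-D3(BJ)/def2-SVP in the gas phase is 22.1 kcal/mol above the minimum at the reactant end of the path, with S9-C3 at 2.61 Å (bond order 0.31). At 68% of that stretch the path is not yet at its end: the energy there lies 2.6 kcal/mol above the minimum at the product end of the path. The step carries a 19.5 kcal/mol reaction energy at B3LYP-D3(BJ)/def2-SVP in the gas phase, in electronic energy, between the minima at the two ends of the path.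

B: How high is the barrier?

A: The calculation gives a barrier of 29.6 kcal/mol at ωB97M-V/def2-TZVP//B3LYP-D3(BJ)/def2-SVP in the gas phase, in electronic energy, above the minimum at the reactant end of the path. The path's own profile carries a barrier of 22.1 kcal/mol at B3LYP-D3(BJ)/def2-SVP in the gas phase, in electronic energy, above the minimum at the reactant end of the path. The blind forecast of 30.0 kcal/mol for the barrier in electronic energy above the minimum at the reactant end of the path at B3LYP-D3(BJ)/def2-SVP in the gas phase was 7.9 kcal/mol too high.

B: And the position of the saddle point?

A: The blind forecast that the transition state would be late holds: judged by how far the bond change has come at the transition state, 75% (under 40% early, over 60% late), the transition state is late; the per cent of the stretch says where it lies on the way, which is another measure. As for the shape of the path, the blind forecast that the path would run in one stage holds: the path has a single stage.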